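Which groups sit on or next to the reacting atoms of `[CH:1]#[N+:9][NH-:7].C[C:8](c1ncco1)=[O:3]>>C[C@:8]1(c2ncco2)[NH:7][N:9]=[CH:1][O:3]1`? C1 carries one hydrogen and is otherwise bonded to N9. N7 carries one hydrogen too. C8 carries a methyl group and an oxazole ring, and its third neighbour is O3.

As drawn, from left to right, this step is a 1,3-dipolar cycloaddition of a nitrile imine to a carbonyl group.

What is each molecule? The nitrile imine is a chain of three heavy atoms, C1, N9 and N7, with a triple bond between C1 and N9 and a single bond as drawn between N9 and N7. N9 bears a formal positive charge and N7 a formal negative charge, and the molecule as a whole is neutral. The other molecule is a ketone, with C8 double-bonded to O3. Its oxazole ring is a five-membered ring holding one nitrogen and one oxygen, and it is joined to C8 through the ring carbon that lies between those two atoms.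

Which bonds change? Two bonds form, and each joins one molecule to the other. C1-O3 forms between the carbon end of the nitrile imine and the carbonyl oxygen. N7-C8 forms between the nitrogen end and the carbonyl carbon. O3-C8 drops to a single bond. C1-N9, a triple bond as drawn, is a double bond in the product.

What is new in the product? C1, O3, C8, N7 and N9 now make up a five-membered ring, and the formal charges are gone. C8 bears four different groups, the methyl group, the oxazole ring, O3 and N7, and is drawn with one configuration. C1 bears O3 and its hydrogen, and N7 bears C8 and its hydrogen.

Counted from the separated molecules: electronic energies, gas phase, geometries from B3LYP-D3(BJ)/def2-SVP throughout. The barrier of this step: 11.4 kcal/mol at B3LYP/def2-SVP; 5.8 kcal/mol at B3LYP-D3(BJ)/def2-SVP; the move, -5.6 kcal/mol. The class's own record, 39 steps computed alike: a median move of -6.7 kcal/mol, eight of ten from -8.2 kcal/mol to -4.3 kcal/mol: this step lies inside that span. A next step of this class computed alike: its barrier at B3LYP/def2-SVP plus the class's median, give or take 2.4 kcal/mol, is what to expect at B3LYP-D3(BJ)/def2-SVP: it held in eight of ten or more of these steps. For this step the sum is 4.7 kcal/mol and the barrier at B3LYP-D3(BJ)/def2-SVP 5.8 kcal/mol: 1.1 kcal/mol apart, within the allowance; without the median added the miss is 5.6 kcal/mol; this step is one of the 39 steps counted.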